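Look first at what sits on the reacting atoms. The reactant is `O=C(C(F)(F)F)[C@@H:3]([CH:2]=[CH2:5])[O:4][C:1]#[N:9]`. C3 is the crowded crossroads of the drawing: it carries a hydrogen, the trifluoroacetyl group, the vinyl group made of C2 and C5, and the oxygen O4 of a cyanate group. O4 is bonded to C1, and C1 is triply bonded to the terminal nitrogen N9. The product is `O=C(C(F)(F)F)/[CH:3]=[CH:2]\[CH2:5][N:9]=[C:1]=[O:4]`. What must happen to get there? N9-C5 forms. O4-C3 breaks. C3-C2 rises to a double bond, while C2-C5 drops to a single bond. On the other arm, C1-O4 rises to a double bond and the triple bond N9-C1 drops to a double bond, which leaves an isocyanate group on the methylene carbon C5. At the transition state the reacting atoms form a ring of six atoms, with the trifluoroacetyl carbonyl s-cis to the developing C3-C2 double bond.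

What would you say from the structures alone? A forecaster who saw no number tried just that. The forecaster reasoned that the trifluoroacetyl group makes C3 a poor place for positive charge, so that the oxygen should not leave on its own. It reasoned that the new alkene would conjugate with the ketone and that this should reward progress in the breaking bond. The forecaster judged the cyanate oxygen a good leaving atom and therefore expected O4-C3 to change before N9-C5, all within one stage and with no intermediate. The forecaster thought the energy released would pull the transition state toward the reactant side, but it reasoned that much bond reorganisation would still be needed there, and its guess was a central transition state. For the barrier, the forecaster argued that shifts of this sort should be facile and that the conjugation gained should help further.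

Now walk the path with me. Two conventions before any number: what follows is electronic energy at B3LYP-D3(BJ)/def2-SVP in the gas phase wherever nothing else is named, with each barrier counted from the minimum at the reactant end of the path, and bond orders are Wiberg bond orders in the IAO basis and charges are IAO charges.

Where is the top of the climb, and how do the two key bonds stand there? Keep your eye on the distance from N9 to C5 and on the link from O4 to C3: at 31% of the stretch of the path in which the bonds change the electronic energy at B3LYP-D3(BJ)/def2-SVP in the gas phase is 11.7 kcal/mol above the minimum at the reactant end of the path, with N9-C5 at 2.58 Å (bond order 0.13), O4-C3 at 1.94 Å (0.40). That point is the saddle, and the calculation gives a barrier in electronic energy above the minimum at the reactant end of the path at B3LYP-D3(BJ)/def2-SVP in the gas phase that comes to 11.7 kcal/mol. A second level on the same geometry yields a barrier in electronic energy above the minimum at the reactant end of the path at ωB97M-V/def2-TZVP//B3LYP-D3(BJ)/def2-SVP in the gas phase that comes to 17.2 kcal/mol. On the height of the climb, the blind forecast of 21.0 kcal/mol for the barrier in electronic energy above the minimum at the reactant end of the path at B3LYP-D3(BJ)/def2-SVP in the gas phase lies 9.3 kcal/mol over the calculated value. The blind forecast that the transition state would be central does not hold: judged by how far the bond changes have come, the transition state is early.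

What is left to look at beyond the saddle? The same two contacts, now at the product end of the stretch: at 99% of the stretch of the path in which the bonds change the electronic energy at B3LYP-D3(BJ)/def2-SVP in the gas phase is 24.3 kcal/mol below the minimum at the reactant end of the path, with N9-C5 at 1.53 Å (bond order 0.89), O4-C3 at 2.68 Å (0.01).

Which of the two bonds moves ahead of the other? As for the sequence, the blind forecast that O4-C3 would change before N9-C5 along the path holds: along the path N9-C5 lags behind O4-C3. And the overall form of the path: the forecast that the path would run in one stage holds: the path runs in one stage.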